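`[Pd+:5]<-1<-2(<-[P:3](C)(C)CCC[P:4]1(C)C)([c:1]1cccc([C@H]3N(C(CS3)=O)c3ncccn3)c1)<-[CH:6](=[CH2:2]2)C#N`

Around Pd5 I find P3 and P4 of one chelate, the aryl carbon C1 and the alkene C6-C2, with a cyano group on C6. Here is the step: `[Pd+:5]<-1<-2(<-[P:3](C)(C)CCC[P:4]1(C)C)([c:1]1cccc([C@H]3N(C(CS3)=O)c3ncccn3)c1)<-[CH:6](=[CH2:2]2)C#N>>[Pd+:5]<-12<-3(<-[cH]4[c:1]1(cccc4[C@H]1N(c4ncccn4)C(CS1)=O)[CH2:2][C@@H:6]2C#N)<-[P:4](C)(CCC[P:3]3(C)C)C`

The step is the shift of an aryl carbon from cationic palladium to a bound alkene. The ligands on Pd5 at the start include bis(dimethylphosphino)propane. A neural network potential named OrbMol v2 yielded structures and energies. The complex is a cation with one charge, computed without a counterion. In the drawing C1-C2 forms while Pd5-C2 breaks and Pd5-C1 loosens. The alkene starts near the plane of the other ligands, so no turn from an upright form is in the barrier. The aryl ring carries a thiazolidinone ring at a meta carbon, and the nitrogen of that ring carries a pyrimidine.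

The forecaster saw the drawing, the kind of step, the method and a note on the starting form, and no number. The forecaster read the cationic metal and its strongly donating chelate as a start already poised for the shift. It took the cyano group to make the alkene a good acceptor, which steadied the start somewhat but also left C2 open to attack by the aryl carbon. It placed the new bond at the unsubstituted end, with the metal left on C6, where the electron-withdrawing group strengthened the new metal-alkyl bond. It held that aryl groups shifted easily, as their pi system kept contact with the metal through the saddle point, and it looked for a moderate barrier, a little below that of a simple olefin. It set the distant ring amide and pyrimidine aside as electronically silent and uncoordinated. The forecaster judged that trading a metal-aryl bond and an alkene pi bond for a carbon-carbon sigma bond and a metal-alkyl bond was clearly downhill, helped by the ring filling the vacant site. It pictured an early to central saddle point, with Pd5-C1 stretching only a little, as the ipso carbon stayed bound throughout.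

Now the path. I start with the new bond. At the saddle point C1-C2 stands at 2.10 Å; it is 2.65 Å before the step and 1.52 Å after the step. The guess for C1-C2 in the transition structure, 2.02 Å, proved 0.08 Å too short. Then the metal contacts. Pd5-C1 is 2.06 Å before the step and 2.14 Å in the transition state. The guess of 2.11 Å for Pd5-C1 at the saddle point came out 0.03 Å too short. Before the step Pd5-C2 is 2.33 Å, at the saddle point 2.31 Å, after the step 2.69 Å. Pd5-C6 runs from 2.15 Å at the transition state to 2.09 Å after the step. At the saddle point C6-C2 is 1.42 Å; it is 1.36 Å before the step and 1.53 Å after the step. Next, the phosphorus atoms. Pd5-P4 moves from 2.39 Å through 2.31 Å at the saddle to 2.26 Å. Pd5-P3 is 2.32 Å in the transition state, against 2.28 Å before the step and 2.36 Å after the step. On Pd5, C1 lies opposite P4 at the start and C6 opposite P3 at the end, and no rearranged form was calculated. Where does the ring end up? The ring that moved stays on Pd5 at the end, side-on through C1 and its neighbour.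

OrbMol v2 imitates ωB97M-V/def2-TZVPD, and a small network trained at that level on like steps corrected the electronic energies. I turn to the energies. Barriers are counted from the first minimum, as gas-phase electronic energy. I read a saddle point 4.0 kcal/mol above the start. The path was traced from a single initial conformer. On the barrier the forecaster named 15.0 kcal/mol, which is 11.0 kcal/mol too high. The second minimum sits 29.6 kcal/mol below the first, which leaves 33.6 kcal/mol for the reverse step. For the end minus the start the guess was -17.0 kcal/mol, 12.6 kcal/mol too high.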